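The forecaster could see the two drawn structures, the list of bonds that change, and the method to be used. It saw no energy and no geometry. The reactant is `[H]/[N:3]=[CH:5]/N=N\[C:7](=O)[NH2:9]`, an open chain with an imine at one tip and a primary amide at the other, an azo unit between them. The product is `O=[C:7]1N=N[CH:5]([NH2:9])[NH:3]1`, a ring of five atoms. Between the two drawings N3-C7 forms and closes that ring. C5-N9 forms as well, while C7-N9 breaks, so the amino group stands on C7 in the reactant and on C5 in the product. The drawn double bond C5-N3 drops to a single bond. The four reacting atoms N3, C5, N9 and C7 make up a ring of four atoms at the saddle point.

The forecaster reasoned that the lone pair on N3 would attack the carbonyl carbon. It thought that the amino nitrogen would meanwhile bridge the two carbons. With no catalyst and no helper for such a rearrangement of several bonds, the barrier was expected to be large. The forecaster argued that the azo and carbonyl groups would make both carbons good acceptors, and it reasoned that this should keep the barrier from going higher still. The forecaster judged that the gain from ring closure and the loss of conjugation would roughly cancel, so the transition state should be central. On geometry, the forecaster held that a good nucleophile on a polarised carbonyl should give a short ring-closing contact. It expected the amino group to have a long reach to the imine carbon, which it thought the weaker acceptor.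

Now the geometry from the calculation. The saddle point shows C5-N9 at 1.70 Å and N3-C7 at 2.02 Å and C7-N9 at 1.66 Å at the transition state. For the two new bonds, C5-N9 at the transition state, 1.70 Å, is shorter than N3-C7, 2.02 Å. A word on terms: by bond order is meant the Wiberg bond order in the IAO basis, by charge the IAO charge, at B3LYP-D3(BJ)/def2-SVP on the data set's geometries. On the two new bonds again: the bond order of N3-C7 at the transition state, 0.38, is smaller than that of C5-N9, 0.65. On how far each has come: C5-N9 has made 62% of its change in bond order at the transition state, and N3-C7 has made 32% of its change in bond order. For the breaking bond, C7-N9 has made 43% of its change in bond order. As an average, the three forming and breaking bonds have made 46% of their change in bond order on average. The former double bond appears as C5-N3 with a bond order of 1.32.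

Next the energies, and the convention comes with them: barriers are counted from the reactant as the data set optimised it on its own; unless something else is named they are given in electronic energy, in the gas phase, at B3LYP-D3/TZVP. The energies are the RGD1 data set's own, at B3LYP-D3/TZVP; the set assigned the saddle point to this reaction with a trained classifier and reports no path followed from it at a DFT level; bond orders and charges are ours, at B3LYP-D3(BJ)/def2-SVP on the data set's geometries. The calculation gives a barrier of 55.4 kcal/mol in electronic energy at B3LYP-D3/TZVP in the gas phase (above the reactant as the data set optimised it on its own). For the balance of the two sides it gives a reaction energy of -17.3 kcal/mol in electronic energy at B3LYP-D3/TZVP in the gas phase (between the molecules of the two sides, each as the data set optimised it on its own). At this level the reaction lies further downhill than the forecaster's guess that ring closure and lost conjugation would roughly cancel. The way back has a 72.7 kcal/mol reverse barrier in electronic energy at B3LYP-D3/TZVP in the gas phase (above the product as the data set optimised it on its own).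

That leaves the four guesses, one by one. On the height: the blind forecast of 48.0 kcal/mol for the barrier in electronic energy at B3LYP-D3/TZVP in the gas phase (above the reactant as the data set optimised it on its own) came out 7.4 kcal/mol too low. On the position of the saddle point: the blind forecast that the transition state would be central holds: this is a central transition state. On the bond that carries the amino group to its new carbon: the blind forecast of 2.05 Å for C5-N9 at the transition state came out 0.35 Å too long. On the ring-closing bond: the forecast of 1.75 Å for N3-C7 came out 0.27 Å too short.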